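`C[Si](C)(C)O[CH2:8][C:2][Cl:4]`

A: Two bonds have to change, both at H8: H8-C2 forms and H8-C8 breaks, in `C[Si](C)(C)O[CH2:8][C:2][Cl:4]>>C[Si](C)(C)O/[CH:8]=[CH:2]/[Cl:4]`.

B: Go through the left side, atom by atom.

A: C8 carries the oxygen of the trimethylsilyl ether link, H8, a second hydrogen and C2. C2 has two neighbours, C8 and Cl4, and no hydrogen at all.

B: Now the right side.

A: The former H8 stands on C2 next to Cl4, and C8 keeps its oxygen and its other hydrogen. C8-C2 rises to a double bond.

B: So one atom, H8, moves from C8 to C2. C8 goes from two hydrogens to one, and C2 goes from none to one. Cl4 stays on C2 in the drawing, and the silicon with its three methyl groups is drawn alike on both sides.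

A: The step drawn here, read from left to right, is a 1,2-shift of hydrogen in a singlet carbene.

B: Then the questions go to the calculation. What do its numbers mean here?

A: Unless something else is named, an energy here is an electronic energy at B3LYP-D3(BJ)/def2-SVP in the gas phase, and a barrier is counted from the minimum at the reactant end of the path. Also, the bond orders are of Wiberg's kind, in the IAO basis.

B: Where do H8-C2 and H8-C8 stand at the start of the stretch in which they change?

A: In the calculation, at 1% of the stretch of the path in which the bonds change the electronic energy at B3LYP-D3(BJ)/def2-SVP in the gas phase is 0.7 kcal/mol above the minimum at the reactant end of the path, with H8-C2 at 1.87 Å (bond order 0.10), H8-C8 at 1.14 Å (0.81).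

B: How high is the barrier?

A: The climb comes to a 3.4 kcal/mol barrier in electronic energy above the minimum at the reactant end of the path at B3LYP-D3(BJ)/def2-SVP in the gas phase. Beside it stands a 3.9 kcal/mol barrier in electronic energy above the minimum at the reactant end of the path at ωB97M-V/def2-TZVP//B3LYP-D3(BJ)/def2-SVP in the gas phase.

B: Where does the transition state lie?

A: The transition state lies at 38% of the stretch of the path in which the bonds change.

B: How far have H8-C2 and H8-C8 changed in bond order there, taken as a pair?

A: The two forming and breaking bonds have made 32% of their change in bond order at the transition state, on average: by that measure (under 40% early, over 60% late) it is early; where it lies on the way, in per cent of the stretch, is another measure. Along the path the bonds change in one stage.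

B: And once the energy has passed its top, what do H8-C2 and H8-C8 show?

A: On the computed path, at 48% of the stretch of the path in which the bonds change the electronic energy at B3LYP-D3(BJ)/def2-SVP in the gas phase is 2.8 kcal/mol above the minimum at the reactant end of the path, with H8-C2 at 1.37 Å (bond order 0.43), H8-C8 at 1.29 Å (0.47).

B: At 48% of that stretch the path is not yet at its end: the energy there lies 66.4 kcal/mol above the minimum at the product end of the path. The whole step comes with a reaction energy in electronic energy between the minima at the two ends of the path at B3LYP-D3(BJ)/def2-SVP in the gas phase that comes to -63.6 kcal/mol.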